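The forecaster thought at once of a methoxy group hopping from one end of a three-carbon frame to the other. That much anyone can read off `C[O:6][CH:9](C)/[C:8](C)=[C:3](/C)N>>C[O:6][C:3](C)(N)/[C:8](C)=[CH:9]/C`. In the reactant `C[O:6][CH:9](C)/[C:8](C)=[C:3](/C)N` the oxygen O6 is bonded to C9, and C8 is doubly bonded to C3, the carbon that bears the amino group. In the product `C/[CH:9]=[C:8](\C)[C:3](C)(N)[O:6]C` O6 is bonded to C3, beside the nitrogen. C3-O6 forms and C9-O6 breaks. C8-C3 drops to a single bond, and C9-C8 rises to a double bond. The reacting atoms O6, C9, C8 and C3 make a ring of four at the saddle point.

Now the reasoning from the structures alone. The forecaster pictured O6 partly bound to both end carbons at the transition state. It reasoned that a shift of this kind is electronically awkward, and it expected an arrangement polarised toward an ion pair. The oxygen would carry negative charge like a methoxide, and the three carbons would carry the positive charge. The forecaster argued that the nitrogen lone pair on C3 should spread that positive charge, which should make stretching the old carbon-oxygen bond cheaper. The methyl groups were thought to help as well. Against this the forecaster judged that separating charge without a solvent should be costly, and the barrier guess came from weighing these two sides. The forecaster thought reactant and product should roughly balance in energy, so it expected a central transition state. Both partial bonds to oxygen should then be stretched to about the same extent. The forecaster reasoned that the amino-bearing carbon would pull the oxygen in, so it expected the forming bond to be the slightly shorter one.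

Next, what the calculation gives for the geometry. The saddle point shows lengths of 2.47 Å for C3-O6 and 2.32 Å for C9-O6 at the transition state. The guess that the forming bond would be the shorter one does not hold. For anything beyond lengths a definition is needed: by bond order is meant the Wiberg bond order in the IAO basis, by charge the IAO charge, at B3LYP-D3(BJ)/def2-SVP on the data set's geometries. On how far each oxygen bond has come: C3-O6 has made 21% of its change in bond order at the transition state, and C9-O6 has made 71% of its change in bond order. The carbon frame shows C8-C3 with a bond order of 1.27 and C9-C8 with a bond order of 1.52. For the charges the calculation gives O6 with a charge of -0.67 e, alongside C3 with a charge of 0.26 e and C9 with a charge of 0.00 e.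

Then the energies, with the convention noted once: what follows is electronic energy at B3LYP-D3/TZVP in the gas phase wherever nothing else is named, with each barrier counted from the reactant as the data set optimised it on its own. The energies are the RGD1 data set's own, at B3LYP-D3/TZVP; the set assigned the saddle point to this reaction with a trained classifier and reports no path followed from it at a DFT level; bond orders and charges are ours, at B3LYP-D3(BJ)/def2-SVP on the data set's geometries. The calculation gives a 50.5 kcal/mol barrier in electronic energy at B3LYP-D3/TZVP in the gas phase (above the reactant as the data set optimised it on its own). Between the two sides it gives a reaction energy of 5.3 kcal/mol in electronic energy at B3LYP-D3/TZVP in the gas phase (between the molecules of the two sides, each as the data set optimised it on its own). For the way back it gives a reverse barrier in electronic energy at B3LYP-D3/TZVP in the gas phase (above the product as the data set optimised it on its own) that comes to 45.2 kcal/mol.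

Item by item for my own calibration. On the barrier: the blind forecast of 33.0 kcal/mol for the barrier in electronic energy at B3LYP-D3/TZVP in the gas phase (above the reactant as the data set optimised it on its own) lies 17.5 kcal/mol under the calculated value. On the new bond to oxygen: the blind forecast of 2.10 Å for C3-O6 at the transition state is 0.37 Å shorter than the calculated value. On the old bond to oxygen: the forecast of 2.15 Å for C9-O6 is 0.17 Å shorter than the calculated value. On the position of the saddle point: the blind forecast that the transition state would be central holds: this is a central transition state.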